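`O=c1o[cH:9][cH:3][cH:6][c:2]1C(F)(F)F.CC(=O)[C:7]#[CH:1]`

Start with what is drawn. The pyrone ring carries the trifluoromethyl group on C2, right beside the lactone carbonyl. C9 is a ring carbon bonded to the ring oxygen, and C3 and C6 link C9 to C2. On the alkyne, C7 bears the acetyl group and C1 bears only hydrogen. I write the reaction down: `O=c1o[cH:9][cH:3][cH:6][c:2]1C(F)(F)F.CC(=O)[C:7]#[CH:1]>>CC(=O)[C:7]1=[CH:1][C@H:9]2OC(=O)[C@:2]1(C(F)(F)F)[CH:6]=[CH:3]2`. The step drawn here, read from left to right, is a Diels-Alder reaction of a 2-pyrone with an alkyne.

Now the bonds. C2-C7 forms and C9-C1 forms. C2-C6 and C3-C9 drop to a single bond, and C6-C3 rises to a double bond. C7-C1 is triple on the left and double on the right. I commit to that bookkeeping. The product is drawn with a six-membered carbon ring spanned by the lactone.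

How high should the climb be? The forecaster reasoned that the lactone and the trifluoromethyl group would make the diene electron-poor. It expected the ketone to do the same to the alkyne. The forecaster judged that this mismatch would weaken the frontier orbital interaction. It expected a further cost from the pyrone giving up its ring stabilisation. Against that, the forecaster argued that a constrained cis diene would spare the transition state conformational penalties.

And the energy of the whole step? The forecaster reasoned that two new sigma bonds would outweigh the reorganised pi bonds. The step should still run downhill, with that gain tempered by the lost pyrone stabilisation and the cost of the bridged product.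

Now I need energies. The level is ωB97M-V/def2-TZVP//B3LYP-D3(BJ)/def2-SVP in the gas phase and the energies are given in electronic energy, unless something else is named; a barrier is counted from the separated molecules. The calculation arrives at a barrier in electronic energy above the separated molecules at ωB97M-V/def2-TZVP//B3LYP-D3(BJ)/def2-SVP in the gas phase that comes to 20.9 kcal/mol. On that height, the blind forecast of 25.0 kcal/mol for the barrier in electronic energy above the separated molecules at ωB97M-V/def2-TZVP//B3LYP-D3(BJ)/def2-SVP in the gas phase lies 4.1 kcal/mol over the calculated value.

Where does the count start? Starting at the complex, I read a barrier in electronic energy above the complex of the two partners at ωB97M-V/def2-TZVP//B3LYP-D3(BJ)/def2-SVP in the gas phase that comes to 28.2 kcal/mol. I turn to the geometry's own level for the gap between the two zeros. Counted from the complex of the two partners the barrier in electronic energy at B3LYP-D3(BJ)/def2-SVP in the gas phase is 9.4 kcal/mol higher than counted from the separated molecules. One caution: in a basis of this size each partner borrows the other's basis functions once the two are close, which lowers the complex and the transition state by a few kcal/mol against the separated molecules (basis-set superposition).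

Next I compare levels of theory. On the geometries optimised at B3LYP-D3(BJ)/def2-SVP, the saddle point's and those of the minima on both sides, the barrier in electronic energy above the separated molecules in the gas phase comes to 14.9 kcal/mol at B3LYP-D3(BJ)/def2-SVP, 17.0 kcal/mol at M06-2X/6-31G(d), 18.9 kcal/mol at ωB97X-D/def2-SVP and 20.9 kcal/mol at ωB97M-V/def2-TZVP. Against the geometry's own level, going from B3LYP-D3(BJ)/def2-SVP to M06-2X/6-31G(d)//B3LYP-D3(BJ)/def2-SVP, in electronic energy in the gas phase, raises the barrier, counted from the separated molecules, by 2.1 kcal/mol. Likewise, going from B3LYP-D3(BJ)/def2-SVP to ωB97X-D/def2-SVP//B3LYP-D3(BJ)/def2-SVP, in electronic energy in the gas phase, raises the barrier, counted from the separated molecules, by 4.0 kcal/mol.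

I add the continuum models last. Going from the gas phase to a conductor-like polarizable continuum model of acetonitrile at B3LYP-D3(BJ)/def2-SVP, in electronic energy, raises the barrier, counted from the separated molecules, by 1.1 kcal/mol. Next, going from the gas phase to the SMD (solvation model based on density) continuum model of acetonitrile at B3LYP-D3(BJ)/def2-SVP, in electronic energy, moves the barrier, counted from the separated molecules, by 0.2 kcal/mol, which counts as about the same. Then, going from the gas phase to a conductor-like polarizable continuum model of toluene at B3LYP-D3(BJ)/def2-SVP, in electronic energy, moves the barrier, counted from the separated molecules, by 0.7 kcal/mol, which counts as about the same. Finally, going from the gas phase to the SMD (solvation model based on density) continuum model of toluene at B3LYP-D3(BJ)/def2-SVP, in electronic energy, moves the barrier, counted from the separated molecules, by 0.4 kcal/mol, which counts as about the same.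

Where does the step lead? The separated sides differ by a reaction energy in electronic energy between the separate, relaxed molecules of the two sides at ωB97M-V/def2-TZVP//B3LYP-D3(BJ)/def2-SVP in the gas phase that comes to -37.8 kcal/mol. The blind forecast of -13.0 kcal/mol for the reaction energy in electronic energy between the separate, relaxed molecules of the two sides at ωB97M-V/def2-TZVP//B3LYP-D3(BJ)/def2-SVP in the gas phase lies 24.8 kcal/mol over the calculated value. The path itself ends with a reaction energy in electronic energy between the minima at the two ends of the path at ωB97M-V/def2-TZVP//B3LYP-D3(BJ)/def2-SVP in the gas phase that comes to -30.6 kcal/mol. The geometry's own level has a reaction energy in electronic energy between the minima at the two ends of the path at B3LYP-D3(BJ)/def2-SVP in the gas phase that comes to -26.9 kcal/mol.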